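What can be read off the drawn reactant `CC(C)O[C@H:2]1[CH:1]=[CH:9][CH2:6][S:4]1(=O)=O` comes first, and it has to be checked atom by atom. It is a five-membered ring of four carbons and one sulfur. C2 carries the isopropoxy group and is bonded to S4, which bears two oxygens. Next to C2 stands C1, doubly bonded to C9, and C9 is joined to C6, a methylene group that closes the ring on S4.

What has to change? The step is `CC(C)O[C@H:2]1[CH:1]=[CH:9][CH2:6][S:4]1(=O)=O>>CC(C)O/[CH:2]=[CH:1]\[CH:9]=[CH2:6].O=[S:4]=O`. The C2-S4 and C6-S4 bonds break, and sulfur leaves with its two oxygens as `O=S=O`. The four ring carbons remain as the diene `[CH2:6]=[CH:9]/[CH:1]=[CH:2]\OC(C)C`, with the isopropoxy group still on C2. C2-C1 rises to a double bond, C9-C6 rises to a double bond, and C1-C9 drops to a single bond.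

A sceptic next asks where any barrier for this step comes from. The saddle point and the minima on both sides were optimised at B3LYP-D3(BJ)/def2-SVP, and every other level here is a single point on those geometries. How high is the barrier at the geometry's own level? What reaction energy goes with it? What does each other level give, and how large is the shift each time?

The level is B3LYP-D3(BJ)/def2-SVP in the gas phase and the energies are given in electronic energy, unless something else is named; a barrier is counted from the reactant at its lowest located minimum. For the loss of sulfur dioxide from the ring, the calculation gives a barrier in electronic energy above the reactant at its lowest located minimum at B3LYP-D3(BJ)/def2-SVP in the gas phase that comes to 13.8 kcal/mol. The step also carries a reaction energy of 3.2 kcal/mol in electronic energy between the separate, relaxed molecules of the two sides at B3LYP-D3(BJ)/def2-SVP in the gas phase.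

That answers for one level only. Take PBE0-D3(BJ)/def2-SVP next, which keeps the basis set and replaces the functional. This single point yields a barrier in electronic energy above the reactant at its lowest located minimum at PBE0-D3(BJ)/def2-SVP//B3LYP-D3(BJ)/def2-SVP in the gas phase that comes to 19.5 kcal/mol. Beside it stands a reaction energy of 13.2 kcal/mol in electronic energy between the separate, relaxed molecules of the two sides at PBE0-D3(BJ)/def2-SVP//B3LYP-D3(BJ)/def2-SVP in the gas phase. How large is the shift? In electronic energy in the gas phase, the change from B3LYP-D3(BJ)/def2-SVP to PBE0-D3(BJ)/def2-SVP//B3LYP-D3(BJ)/def2-SVP raises the barrier, counted from the reactant at its lowest located minimum, by 5.6 kcal/mol.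

The next level to question differs from the geometry's level in functional and basis set alike. On the same structures, it comes out with a barrier in electronic energy above the reactant at its lowest located minimum at M06-2X/6-311+G(d,p)//B3LYP-D3(BJ)/def2-SVP in the gas phase that comes to 21.4 kcal/mol. Alongside that barrier comes a reaction energy of 9.0 kcal/mol in electronic energy between the separate, relaxed molecules of the two sides at M06-2X/6-311+G(d,p)//B3LYP-D3(BJ)/def2-SVP in the gas phase. And the shift at this level? In electronic energy in the gas phase, the change from B3LYP-D3(BJ)/def2-SVP to M06-2X/6-311+G(d,p)//B3LYP-D3(BJ)/def2-SVP raises the barrier, counted from the reactant at its lowest located minimum, by 7.5 kcal/mol.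

One case remains to be asked about: the same functional with another basis set. Its single point brings a barrier in electronic energy above the reactant at its lowest located minimum at M06-2X/6-31G(d)//B3LYP-D3(BJ)/def2-SVP in the gas phase that comes to 22.9 kcal/mol. With it goes a reaction energy of 11.1 kcal/mol in electronic energy between the separate, relaxed molecules of the two sides at M06-2X/6-31G(d)//B3LYP-D3(BJ)/def2-SVP in the gas phase. What is the shift here? In electronic energy in the gas phase, the change from B3LYP-D3(BJ)/def2-SVP to M06-2X/6-31G(d)//B3LYP-D3(BJ)/def2-SVP raises the barrier, counted from the reactant at its lowest located minimum, by 9.0 kcal/mol.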